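`CC(C)[C:2]#[N+:6][O-:5].C[C:8]#[C:1]C(F)(F)F`

The nitrile oxide `CC(C)[C:2]#[N+:6][O-:5]` carries an isopropyl group on its carbon C2, which is bonded to N6, and N6 is bonded to the terminal oxygen O5. Each alkyne partner has a methyl group on C8 and a varied group on C1: trifluoromethyl in `CC#CC(F)(F)F`, hydroxymethyl in `CC#CCO`, methylthio in `CC#CSC` and ethyl in `CC#CCC`. For the trifluoromethyl member the reaction is drawn as `CC(C)[C:2]#[N+:6][O-:5].C[C:8]#[C:1]C(F)(F)F>>CC(C)[c:2]1[n:6][o:5][c:8](C)[c:1]1C(F)(F)F`. Two bonds form in every member, C2-C1 and O5-C8. The drawn product contains a five-membered ring of C2, N6, O5, C8 and C1. At the transition state the reacting atoms form a ring of five atoms.

The isopropyl and methyl groups recur unchanged, and the variation sits directly on the reacting atom C1. Three of the groups are joined to C1 through carbon, and that carbon bears three fluorine atoms in the trifluoromethyl group, a hydroxyl oxygen in the hydroxymethyl group and a methyl carbon in the ethyl group. The methylthio group alone is joined to C1 through sulfur.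

The forecaster reasoned that the group on C1 would act through the frontier orbitals of the alkyne. The forecaster expected that the ethyl member would have the highest barrier, because a plain alkyl group would offer no conjugating power. The forecaster expected that the trifluoromethyl member would have the lowest barrier, because a strongly withdrawing group should pull down the empty orbital of the alkyne. The forecaster judged that this electronic effect would outweigh the place of that group beside C2. The forecaster thought that the methylthio group should activate the triple bond in both directions through the lone pair and empty orbitals of sulfur, and that this would put it second lowest. The forecaster reasoned that the hydroxymethyl group would be electronically close to ethyl, and that a contact between its hydroxyl hydrogen and O5 should bring its barrier beneath that of ethyl but above the other two.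

The energies now enter. The level is ωB97M-V/def2-TZVP//B3LYP-D3(BJ)/def2-SVP in the gas phase, the energies are given in electronic energy and a barrier is counted from the separated molecules, unless something else is named. The blind forecast that the barriers would rise in the order the trifluoromethyl member, the methylthio member, the hydroxymethyl member and the ethyl member holds: in rising order of the barrier in electronic energy above the separated molecules at ωB97M-V/def2-TZVP//B3LYP-D3(BJ)/def2-SVP in the gas phase: the trifluoromethyl member, 10.4 kcal/mol; the methylthio member, 13.2 kcal/mol; the hydroxymethyl member, 15.1 kcal/mol; the ethyl member, 16.4 kcal/mol. Over the four members the calculation arrives at a range of 6.0 kcal/mol between the lowest and the highest value of the barrier in electronic energy above the separated molecules at ωB97M-V/def2-TZVP//B3LYP-D3(BJ)/def2-SVP in the gas phase in the series. Beside it stands a range of 6.5 kcal/mol between the lowest and the highest value of the barrier in electronic energy above the separated molecules at B3LYP-D3(BJ)/def2-SVP in the gas phase in the series.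

Which other quantity changes from member to member along with the barrier? Now the reaction energies. In rising order of the reaction energy in electronic energy between the separate, relaxed molecules of the two sides at ωB97M-V/def2-TZVP//B3LYP-D3(BJ)/def2-SVP in the gas phase: the trifluoromethyl member, -88.3 kcal/mol; the methylthio member, -84.9 kcal/mol, and the hydroxymethyl member, -84.7 kcal/mol, about the same; the ethyl member, -82.6 kcal/mol. Does the reaction energy go along with the barrier here? Among the four members, in every pair that differs in both, the lower barrier in electronic energy above the separated molecules at ωB97M-V/def2-TZVP//B3LYP-D3(BJ)/def2-SVP in the gas phase goes with the lower reaction energy between the separate, relaxed molecules of the two sides; in one further pair the barrier differs though the reaction energy does not.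

The next question concerns the distances at the transition state. The optimised structures have C2-C1 at 2.28 Å and O5-C8 at 2.27 Å at the transition state of the trifluoromethyl member and C2-C1 at 2.25 Å and O5-C8 at 2.33 Å at the transition state of the hydroxymethyl member. The remaining pair has C2-C1 at 2.27 Å and O5-C8 at 2.30 Å at the transition state of the methylthio member and C2-C1 at 2.24 Å and O5-C8 at 2.35 Å at the transition state of the ethyl member. Does the O5-C8 distance at the transition state go along with the barrier? Among the four members, in every pair that differs in both, the lower barrier in electronic energy above the separated molecules at ωB97M-V/def2-TZVP//B3LYP-D3(BJ)/def2-SVP in the gas phase goes with the shorter O5-C8 distance at the transition state; in three further pairs the barrier differs though that distance does not.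

Bond orders come next. The bond orders are of Wiberg's kind, in the IAO basis, at B3LYP-D3(BJ)/def2-SVP. The transition state is early in all four members. The two forming bonds have made 19% of their change in bond order on average at the transition state of the trifluoromethyl member, and the two forming bonds have made 19% of their change in bond order on average at the transition state of the ethyl member. At the transition state of the trifluoromethyl member, C2-C1 and O5-C8 are about equally far along, and at the transition state of the methylthio member, C2-C1 and O5-C8 are about equally far along. C2-C1 has made 22% of its change in bond order at the transition state of the ethyl member, and O5-C8 has made 16% of its change in bond order.

How evenly do the two bonds change? The calculation gives a synchronicity of 0.93 at the transition state of the trifluoromethyl member and a synchronicity of 0.88 at the transition state of the hydroxymethyl member. For the other two members it gives a synchronicity of 0.91 at the transition state of the methylthio member and a synchronicity of 0.87 at the transition state of the ethyl member.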